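In the step `C/[CH:8]=[C:3](/N)N[CH2:6][C:7](=O)O>>C[C@@H:8]([C:7](=O)O)[C@:3]1(N)N[CH2:6]1`, the alkene carbon C3 carries a primary amino group and a secondary amine nitrogen, and its alkene partner C8 carries a methyl group and one hydrogen. The secondary nitrogen links C3 to the methylene carbon C6, which carries the carboxylic acid carbon C7. In this step, as in every member of its class, two carbon-carbon bonds form, a carbon-carbon bond breaks and a carbon-carbon double bond becomes a single bond; the members are steps that start from one molecule, all from a public data set and recomputed here. Membership goes by the changing bonds and by which of them share an atom, not by what else the molecule bears; the largest member has 10 non-hydrogen atoms. The reactant is an open-chain carboxylic acid with both nitrogens on the same alkene carbon. C6-C3 forms, and this new bond closes a three-membered ring of C3, C6 and the secondary nitrogen, an aziridine. C6-C7 breaks, and C6 is left as the ring methylene, bonded to C3 and the ring nitrogen. C7-C8 forms, and the carboxylic acid group now stands on C8, beside the methyl group and the hydrogen there. C3-C8 drops to a single bond, and C3 now bears the ring nitrogen, C6, the primary amino group and C8. Both C3 and C8 are drawn as stereocentres in the product. At the saddle point the reacting atoms C3, C6, C7 and C8 form a ring of four atoms. The two barriers told here count from the minimum at the reactant end of the path; in this class one molecule passes through the saddle point; all at B3LYP-D3(BJ)/def2-SVP in the gas phase, the geometries and harmonic frequencies too. To the electronic barrier is added the change in zero-point energy, the energy that a molecule's vibrations keep even at absolute zero. This step's barrier goes from 69.4 kcal/mol in electronic energy to 67.1 kcal/mol with zero-point energy: by -2.3 kcal/mol. In the 257 steps counted for this class the median correction is -2.0 kcal/mol, four in five from -3.1 kcal/mol to -1.3 kcal/mol; this step's correction lies inside that range. A margin of 1.1 kcal/mol around the electronic barrier less 2.0 kcal/mol took in at least four in five of these steps: keep it for a further step. What the median correction gives here, 67.4 kcal/mol, misses the computed 67.1 kcal/mol by 0.3 kcal/mol: inside the margin.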